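`CC(=O)Oc1ccc([C:1]#[N+:4][S-:5])cc1.N#C[C:2]#[C:7]C#N`

A benzene ring sits on C1, and a cyano group sits on each of C2 and C7, in the reaction as drawn: `CC(=O)Oc1ccc([C:1]#[N+:4][S-:5])cc1.N#C[C:2]#[C:7]C#N>>CC(=O)Oc1ccc(-[c:1]2[n:4][s:5][c:7](C#N)[c:2]2C#N)cc1`. As drawn, from left to right, this step is a 1,3-dipolar cycloaddition of a nitrile sulfide to an alkyne.

The partner `CC(=O)Oc1ccc([C:1]#[N+:4][S-:5])cc1` is a nitrile sulfide: C1 carries the benzene ring and is triply bonded to N4, which bears a formal positive charge, and N4 is bonded to S5, which bears a formal negative charge. Across the benzene ring from C1, in the para position, sits an acetate ester group, joined to the ring through its oxygen. The other partner, `N#C[C:2]#[C:7]C#N`, is dicyanoacetylene, a chain of four carbons with a nitrogen at each end. C2 and C7 are its two middle carbons, triply bonded to each other, and each carries one cyano group, so the molecule is symmetric as drawn.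

The one product, `CC(=O)Oc1ccc(-[c:1]2[n:4][s:5][c:7](C#N)[c:2]2C#N)cc1`, holds a five-membered ring of three carbons, one nitrogen and one sulfur. Two bonds are new: C1-C2 forms between the nitrile sulfide carbon and one alkyne carbon, and S5-C7 forms between the sulfur and the other alkyne carbon. No drawn bond breaks outright. C1-N4 is a triple bond on the reactant side and a ring bond on the product side, and the same is true of C2-C7. The formal charges on N4 and S5 are gone in the product. There, C7 carries its cyano group next to S5, C2 carries its cyano group next to C1, and the benzene ring with its ester group stands on C1.

A reaction energy is the difference between the separate, relaxed molecules of the two sides; electronic energies in the gas phase are used throughout; the two levels differ in how the energy is computed, not in the structures: the geometries are those of B3LYP-D3(BJ)/def2-SVP. From B3LYP-D3(BJ)/def2-SVP to B3LYP-D3(BJ)/def2-TZVP this step's reaction energy goes from -76.7 kcal/mol to -75.8 kcal/mol: the reaction energy shifts by +0.9 kcal/mol. Among the 396 steps counted for this class, the same change of level shifts the reaction energy by +3.0 kcal/mol in the median, by +1.8 kcal/mol to +4.3 kcal/mol in eight of ten; this step, one of those counted, lies under that span. With a further step of this class in hand, the reaction energy at B3LYP-D3(BJ)/def2-TZVP is estimated as the one at B3LYP-D3(BJ)/def2-SVP plus 3.0 kcal/mol, usually to within 1.3 kcal/mol (how far that span reaches from its median); such a margin covers the move from one level to the other and says nothing of the error left at the second. For this step the rule yields -76.7 kcal/mol plus 3.0 kcal/mol, that is -73.7 kcal/mol; at B3LYP-D3(BJ)/def2-TZVP the calculation gives -75.8 kcal/mol; the two values lie 2.1 kcal/mol apart, outside the margin.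

How often such an estimate holds was counted on some computed cases of the class; for further cases it may hold less often.

B3LYP-D3(BJ)/def2-TZVP puts this step's reaction energy too high: on the same geometries ωB97M-V/def2-TZVP gives -88.1 kcal/mol.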